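How high is the barrier for the palladium step on our thiazole intermediate? The answer takes one line, but the walk to it is worth taking with the drawing in front of us. Here is the step, from start to end: `[Pd:2]([C@@H:4](C(=O)OC)[CH2:6]c1ncc(s1)CN1CCC(N(C)Cc2ccc(cc2)F)CC1)(<-[C:1]1N(C(=C(C)N1C)C)C)[Cl:5]>>[PdH:2]<-1(<-[C:1]2N(C)C(C)=C(C)N2C)(<-[CH:6](=[CH:4]1C(OC)=O)c1ncc(CN2CCC(N(Cc3ccc(F)cc3)C)CC2)s1)[Cl:5]`

What happens here is a beta-hydride elimination at palladium. Let me go through it atom by atom. The neural network potential OrbMol v2 provided energies and geometries. Read the left side of the drawing first. In the starting complex Pd2 holds a tetramethyl imidazolylidene carbene and chloride. Its third partner is C4, a carbon that also carries a methyl ester and leads on to C6. C6 holds H6 and the long tail of our molecule. That tail starts with a thiazole ring, joined through its carbon between sulfur and nitrogen. From another ring carbon, next to sulfur, a methylene leads to the nitrogen of a piperidine. The far carbon of that piperidine bears a nitrogen with a methyl and a para-fluorobenzyl group.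

Now compare the right side. In the drawing Pd2-H6 forms while C6-H6 breaks; C6 joins Pd2 as part of the bound alkene. The ester and the tail ride along on C4 and C6 from start to end.

The drawing leaves three things open, and I put them as questions. Does it say how H6 meets the metal before it moves? At the start H6 and C6 are held by Pd2 in an agostic contact that is not drawn. Which atoms face each other across Pd2? On Pd2, C4 lies opposite C1 at the start and the former H6 opposite Cl5 at the end, and no rearranged form was computed. Where do the ester and the thiazole end up around the new alkene? The bound alkene ends with its two groups on opposite sides of the double bond.

Next comes the shape at the three points, starting with the hydrogen on its way across. C6-H6 moves from 1.22 Å in the starting form to 1.66 Å at the top of the barrier, and Pd2-H6 is 1.56 Å at the top of the barrier and 1.54 Å in the final form. The angle C6-H6-Pd2 is 86° at the top of the barrier and 68° in the final form. The two alkene carbons come next. In the starting form Pd2-C6 is 2.25 Å, at the top of the barrier 2.19 Å. In the starting form Pd2-C4 is 2.05 Å, at the top of the barrier 2.13 Å, in the final form 2.24 Å. C4-C6 goes from 1.48 Å in the starting form to 1.41 Å at the top of the barrier and to 1.37 Å in the final form. The remaining two ligands finish the picture. Pd2-C1 is 2.06 Å in the starting form, 2.03 Å at the top of the barrier and 1.99 Å in the final form. In the starting form Pd2-Cl5 is 2.31 Å, at the top of the barrier 2.36 Å, in the final form 2.40 Å.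

Now the energies. OrbMol v2 was fitted to ωB97M-V/def2-TZVPD, and a small network trained at that level on similar steps corrected its electronic energies. The electronic energies contain no zero-point energy, and a hydrogen moves in this step. Gas-phase electronic energy is meant, measured from the first minimum. The answer to the opening question is that the step crosses an activation barrier of 2.8 kcal/mol. A single starting conformer underlies the barrier. The end lies 2.0 kcal/mol below the start. In one direction, forward or back, the barrier lies near the method's error. Keep that in mind when you read the whole cycle. Only this one step of the cycle was calculated.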